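Notes to self on a forecast-versus-calculation check. What the forecaster could see: the two drawn reactants, the drawn product, the list of bonds that change, and which kind of barrier was asked for. What it could not see: any energy, any length, any bond order. The whole step is `CC(=O)[C:1]#[N+:9][O-:5].CCC[CH:6]=[CH2:3]>>CCC[C@H:6]1[O:5][N:9]=[C:1](C(C)=O)[CH2:3]1`. For naming, partner A is `CC(=O)[C:1]#[N+:9][O-:5]`, which bears C1, O5 and N9, and partner B is `[CH2:3]=[CH:6]CCC`, which bears C3 and C6. As drawn, partner A has an acetyl group on C1, and C1 is joined to N9, which is joined to O5. In partner B the propyl chain stands on C6, and C3 is the bare methylene end. C1-C3 forms and O5-C6 forms, so a ring closes, and the drawn product has a five-membered ring.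

The forecast, in short. The forecaster reasoned that the acetyl group should make C1 electrophilic. It thought that C3 would be the more nucleophilic end of the alkene. The main interaction was therefore expected between C1 and C3, so that O5 should approach C6 from a greater distance. For the barrier, the forecaster judged additions of this kind to simple alkenes to be moderately facile, and it reasoned that the acetyl group would bring the climb down further. The forecaster expected a strongly exothermic step because two pi bonds would become two sigma bonds. On that ground it expected long new bonds and a transition state lying near the reactants.

Now the computed side, geometry to begin with. At the optimised saddle point the reacting atoms form a ring of five atoms, and I find C1-C3 measuring 2.21 Å at the transition state. The forecast of 2.18 Å for C1-C3 was 0.03 Å too short, which counts as a hit. The other closing contact appears as O5-C6 measuring 2.62 Å. On this oxygen-side distance, the forecast of 2.40 Å for O5-C6 was 0.22 Å too short. For reference, the finished ring has C1-C3 measuring 1.50 Å at the product end of the path and O5-C6 measuring 1.47 Å.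

Next question: how far along is the bonding at that point? A convention to fix beforehand: bond orders are Wiberg bond orders in the IAO basis and charges are IAO charges, at B3LYP-D3(BJ)/def2-SVP. For the carbon-carbon contact, C1-C3 has covered 26% of the way to its product bond order at the transition state. For the oxygen-carbon contact, O5-C6 has covered 16% of the way to its product bond order. On average the two forming bonds stand at 21% of their change in bond order. As to where the saddle point lies on the path, the blind forecast that the transition state would be early holds: the transition state is early.

Energies come at the end. The convention for these notes: barriers are counted from the complex of the two partners; unless something else is named they are given in electronic energy, in the gas phase, at ωB97M-V/def2-TZVP//B3LYP-D3(BJ)/def2-SVP. The thermodynamic side is a reaction energy in electronic energy between the minima at the two ends of the path at ωB97M-V/def2-TZVP//B3LYP-D3(BJ)/def2-SVP in the gas phase that comes to -51.8 kcal/mol. For a sense of the spread among functionals I keep two values: the calculation has a barrier of 9.9 kcal/mol in electronic energy above the complex of the two partners at PBE0-D3(BJ)/def2-TZVP//B3LYP-D3(BJ)/def2-SVP in the gas phase. Another functional yields a barrier of 14.0 kcal/mol in electronic energy above the complex of the two partners at M06-2X/def2-TZVP//B3LYP-D3(BJ)/def2-SVP in the gas phase. The reference value for the climb is a barrier of 12.7 kcal/mol in electronic energy above the complex of the two partners at ωB97M-V/def2-TZVP//B3LYP-D3(BJ)/def2-SVP in the gas phase. The blind forecast of 12.5 kcal/mol for the barrier in electronic energy above the complex of the two partners at ωB97M-V/def2-TZVP//B3LYP-D3(BJ)/def2-SVP in the gas phase was 0.2 kcal/mol too low, which counts as a hit.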